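`O=[C:9]([N:6]=[N+:8]=[N-:7])[c:2]1ccccn1>>[N:7]#[N:8].O=[C:9]=[N:6][c:2]1ccccn1`

`N#Cc1cc[c:2]([C:9](=O)[N:6]=[N+:8]=[N-:7])cc1>>N#Cc1cc[c:2]([N:6]=[C:9]=O)cc1.[N:8]#[N:7]`

As drawn, from left to right, either reaction is a Curtius rearrangement.

One thing differs between the two drawings: the group on C9, a pyridine ring in the 2-pyridyl member and a benzene ring carrying a cyano group in the 4-cyanophenyl member. Both rings are joined to C9 through C2, and C2 is itself a reacting atom, so the varied group sits directly on an atom that swaps one bond for another. In the 2-pyridyl member the ring nitrogen is bonded to C2. In the 4-cyanophenyl member the cyano group is further off, on the ring carbon opposite C2.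

Each reactant is an acyl azide: C9 carries the carbonyl oxygen, the ring and the azide chain, with N6 on C9, then N8, then terminal N7. In both members one bond forms and two break: C2-N6 forms, while C2-C9 and N6-N8 break. C9-N6 is drawn single in the reactant and double in the product; N8-N7 is drawn double in the reactant and triple in the product. N8 and N7 leave as dinitrogen. What remains is an isocyanate, with the ring on N6 and C9 still holding its oxygen.

No structure is optimised anew for either level: the geometries are those of B3LYP-D3(BJ)/def2-SVP; either member's barrier starts from the reactant at its lowest located minimum; all barriers here are electronic energies in the gas phase; gaps of 1.0 kcal/mol or less are left uncalled.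

For the 2-pyridyl member the barrier at M06-2X/def2-TZVP is 35.0 kcal/mol, for the 4-cyanophenyl member it is 36.1 kcal/mol: the 2-pyridyl member has the lower barrier, by 1.1 kcal/mol.

At ωB97M-V/def2-TZVP the calculation gives 30.9 kcal/mol for the 2-pyridyl member and 31.9 kcal/mol for the 4-cyanophenyl member, a gap of 1.0 kcal/mol: too close to call.

Going from M06-2X/def2-TZVP to ωB97M-V/def2-TZVP, the barrier of the 2-pyridyl member moves by -4.1 kcal/mol, that of the 4-cyanophenyl member by -4.2 kcal/mol; the gap between the two, counted as the 4-cyanophenyl member's barrier less the 2-pyridyl member's, changes from +1.1 kcal/mol to +1.0 kcal/mol, by 0.1 kcal/mol.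

Across 238 counted pairs of 183 reactions in this class, 3.9 kcal/mol is the median size of a barrier's move and 0.1 kcal/mol that of a gap's; eight of ten gaps move by 0.4 kcal/mol or less; of the 87 pairs with a called gap at M06-2X/def2-TZVP the order is the same at ωB97M-V/def2-TZVP for 78, the other way round for none and too close to call for 9; this pair is among those counted.

Where a further pair of the class comes in, the gap at ωB97M-V/def2-TZVP is estimated as the gap at M06-2X/def2-TZVP, plus or minus 0.4 kcal/mol in eight cases of ten; the barriers themselves move at least twice as far: 3.9 kcal/mol in the median against 0.1 kcal/mol; the 0.4 kcal/mol comes from the spread of the gaps' moves and says nothing of the error of either level.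

The gap of this pair moves by 0.1 kcal/mol, which lies within the 0.4 kcal/mol that covers eight cases of ten; the order of the two is called at M06-2X/def2-TZVP and too close to call at ωB97M-V/def2-TZVP.

How often such an estimate holds was counted on some computed cases of the class; for further cases it may hold less often.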